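Put yourself in the forecaster's seat, with nothing but two drawings in front of you. On seeing them, the forecaster thought of a five-membered ring being asked to give up the cyclic delocalisation of its electrons. The forecaster reasoned that this stabilisation would have to be paid for on the way up, since no new bond would form to give anything back.

Let us look at what it was looking at. The reactant is `N[c:9]1[n:2][cH:4][n:8](O)[n:1]1`. You can read off a ring of five atoms: three nitrogens, N1, N2 and N8, and two carbons, C4 and C9. An amino group stands on C9, a hydroxy group on N8, and C4 carries a hydrogen. The product is `N[C:9](=[N+:2]=[CH-:4])/[N:1]=[N:8]/O`, an open chain. Which bond has gone? N8-C4 breaks, and it is the only bond lost between the two drawings. What is left is a chain in which N8 is doubly bonded to N1, while C9, N2 and C4 stand in a cumulated row with a formal positive charge on N2 and a formal negative charge on C4.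

How did the reasoning go on from there? The forecaster judged that an open chain with separated charges would lie high in energy. It reasoned that the climb to such a product should be steep, and that the saddle point should come late and look like the opened chain. The forecaster thought the hydroxy group on N8 might weaken the neighbouring ring bond. It thought the amino group on C9 could support the positive character growing on N2. In the forecaster's view these two helpers would take something off the barrier, but it expected the price of opening the ring to remain. For the breaking bond it expected a distance beyond that of a normal single bond but short of full separation.

Now to the calculation, geometry before energy. Where does the bond start? The optimised ring has N8-C4 at 1.34 Å at the reactant end of the path. At the top of the path the same pair of atoms stands apart, with N8-C4 at 2.57 Å at the transition state. On that distance, the forecast of 1.98 Å for N8-C4 is 0.59 Å shorter than the calculated value.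

How much bonding is left between the two atoms? A word on definitions: the charges are IAO charges and the bond orders are of Wiberg's kind, in the IAO basis, at B3LYP-D3(BJ)/def2-SVP. The saddle point keeps an N8-C4 bond order of 0.21 at the transition state, and N8-C4 has made 90% of its change in bond order. The neighbours in the chain show a C4-N2 bond order of 1.88 and an N8-N1 bond order of 1.64. You may also note that the path has a single stage. As for where the saddle point sits along the path, the blind forecast that the transition state would be late holds: the saddle point is late.

That leaves the height of the climb. Here is the convention: unless something else is named, an energy here is an electronic energy at ωB97M-V/def2-TZVP on geometries from B3LYP-D3(BJ)/def2-SVP in the gas phase, and a barrier is counted from the minimum at the reactant end of the path. Between the two ends, the computed path has a reaction energy of 68.8 kcal/mol in electronic energy between the minima at the two ends of the path at ωB97M-V/def2-TZVP//B3LYP-D3(BJ)/def2-SVP in the gas phase. And how high is the top? The ring opening has a barrier of 70.6 kcal/mol in electronic energy above the minimum at the reactant end of the path at ωB97M-V/def2-TZVP//B3LYP-D3(BJ)/def2-SVP in the gas phase. The blind forecast of 45.0 kcal/mol for the barrier in electronic energy above the minimum at the reactant end of the path at ωB97M-V/def2-TZVP//B3LYP-D3(BJ)/def2-SVP in the gas phase lies 25.6 kcal/mol under the calculated value.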